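`[CH2:2]=[N+:4]=[N-:9].CN(C)C(=O)C[C:1]#[CH:7]`

The question is what a methyl group on C2 does to the barrier of this cycloaddition, and what differs between the two transition states.

The hydrogen member is drawn as `[CH2:2]=[N+:4]=[N-:9].CN(C)C(=O)C[C:1]#[CH:7]>>CN(C)C(=O)C[C:1]1=[CH:7][N:9]=[N:4][CH2:2]1`. C2 carries two hydrogens and is bonded to N4, which is bonded to the terminal N9. C1 is the internal alkyne carbon and carries the methylene chain to the dimethylamide group, while C7 is the terminal alkyne carbon with its hydrogen. Two bonds form, C2-C1 and N9-C7. The product `CN(C)C(=O)C[C:1]1=[CH:7][N:9]=[N:4][CH2:2]1` has a five-membered ring. The methyl member starts from `C[CH:2]=[N+:4]=[N-:9]`, where a methyl group replaces one hydrogen on C2. The change sits directly on an atom that takes a new bond, and the alkyne partner `C#CCC(=O)N(C)C` is common to both members.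

The forecaster reasoned that the methyl group would donate into C2 and that the dipole would become a somewhat better partner for this alkyne. It expected repulsion between the methyl group and the methylene chain on C1 as C2 and C1 approach. It judged that this repulsion would outweigh the electronic help and that the hydrogen member would have the lower barrier. It also guessed a value for the gap between the two barriers.

Here the level is ωB97M-V/def2-TZVP//B3LYP-D3(BJ)/def2-SVP in the gas phase, energies are told in electronic energy and a barrier is measured from the separated molecules, save where something else is named. The blind forecast that the hydrogen member would have the lower barrier does not hold: the barrier in electronic energy above the separated molecules at ωB97M-V/def2-TZVP//B3LYP-D3(BJ)/def2-SVP in the gas phase for the hydrogen member, 15.2 kcal/mol, is higher than that for the methyl member, 12.0 kcal/mol. On the size of the gap, the blind forecast of 1.5 kcal/mol for the gap by which the hydrogen member would lie below the other, both barriers taken in electronic energy above the separated molecules at ωB97M-V/def2-TZVP//B3LYP-D3(BJ)/def2-SVP in the gas phase, came out 4.7 kcal/mol too large. Taken from one member to the other, the barrier in electronic energy above the separated molecules at ωB97M-V/def2-TZVP//B3LYP-D3(BJ)/def2-SVP in the gas phase of the methyl member lies 3.2 kcal/mol below that of the hydrogen member.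

The next question is what each transition state looks like. Bond orders are Wiberg bond orders in the IAO basis and charges are IAO charges, at B3LYP-D3(BJ)/def2-SVP. The transition state is early in both members. The methyl group stands on C2. The bonds to ask about are C2-C1, at the atom that carries the group, and then N9-C7 at the other end of the dipole. The two members are about the same in the share of its change in bond order that C2-C1 has made, the share of its change in bond order that N9-C7 has made, the charge on N9, the charge on C1 and the charge on C7, all at the transition state. The atom that carries the group comes next, and at C2, the charge on C2 at the transition state of the methyl member, -0.13 e, is more positive than that at the transition state of the hydrogen member, -0.29 e.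

At the end of the step stands the closed ring, and the reaction energy in electronic energy between the separate, relaxed molecules of the two sides at ωB97M-V/def2-TZVP//B3LYP-D3(BJ)/def2-SVP in the gas phase for the hydrogen member, -57.0 kcal/mol, is higher than that for the methyl member, -60.2 kcal/mol. Finally, the barrier in electronic energy above the separated molecules at B3LYP-D3(BJ)/def2-SVP in the gas phase for the methyl member, 8.0 kcal/mol, is lower than that for the hydrogen member, 11.4 kcal/mol.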